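`Fc1cc(F)cc([C:7]2=[CH:8][CH2:4][N:2]=[N:5][CH2:1]2)c1`

A: Two bonds have to break, C4-N2 and C1-N5. N5-N2 rises to a triple bond and leaves as `N#N`. C4-C8 rises to a double bond, C7-C1 rises to a double bond, and C8-C7 drops to a single bond. What stays behind is `[CH2:4]=[CH:8][C:7](=[CH2:1])c1cc(F)cc(F)c1`, with the aryl ring and its two fluorine atoms still on C7.

B: The six-membered ring of `Fc1cc(F)cc(C2=CCN=NC2)c1` opens at two places, then. What class of step is that?

A: As drawn, from left to right, this step is a retro-Diels-Alder loss of dinitrogen from a 3,6-dihydropyridazine to a diene.

B: How high is the saddle point on the way there, and how much does that number depend on the level of theory?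

A: The geometry belongs to one level: the saddle point and the minima on both sides were optimised at B3LYP-D3(BJ)/def2-SVP, and every other level is a single point on those structures. What follows is electronic energy at B3LYP-D3(BJ)/def2-SVP in the gas phase wherever nothing else is named, with each barrier counted from the reactant at its lowest located minimum. The calculation finds a barrier of 9.8 kcal/mol in electronic energy above the reactant at its lowest located minimum at B3LYP-D3(BJ)/def2-SVP in the gas phase.

B: Take the single points one by one. What comes with B3LYP/def2-SVP?

A: That single point yields a barrier of 10.0 kcal/mol in electronic energy above the reactant at its lowest located minimum at B3LYP/def2-SVP//B3LYP-D3(BJ)/def2-SVP in the gas phase.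

B: And once the basis set changes, with B3LYP-D3(BJ)/def2-TZVP?

A: The saddle point then carries a barrier of 8.0 kcal/mol in electronic energy above the reactant at its lowest located minimum at B3LYP-D3(BJ)/def2-TZVP//B3LYP-D3(BJ)/def2-SVP in the gas phase.

B: Another name now, on the first basis set again: ωB97X-D/def2-SVP?

A: That brings a barrier of 15.4 kcal/mol in electronic energy above the reactant at its lowest located minimum at ωB97X-D/def2-SVP//B3LYP-D3(BJ)/def2-SVP in the gas phase.

B: The same name on a different basis set, ωB97X-D/6-311+G(d,p)?

A: Then we have a barrier of 13.5 kcal/mol in electronic energy above the reactant at its lowest located minimum at ωB97X-D/6-311+G(d,p)//B3LYP-D3(BJ)/def2-SVP in the gas phase.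

B: One level is left. What comes with it?

A: It comes to a barrier of 12.6 kcal/mol in electronic energy above the reactant at its lowest located minimum at ωB97M-V/def2-TZVP//B3LYP-D3(BJ)/def2-SVP in the gas phase.

B: What about the two sides of the step, the ring on one and the diene with dinitrogen on the other?

A: The geometry's own level gives a reaction energy of -29.7 kcal/mol in electronic energy between the separate, relaxed molecules of the two sides at B3LYP-D3(BJ)/def2-SVP in the gas phase. Beside it stands a reaction energy of -33.0 kcal/mol in electronic energy between the separate, relaxed molecules of the two sides at B3LYP/def2-SVP//B3LYP-D3(BJ)/def2-SVP in the gas phase. The next single point yields a reaction energy of -35.9 kcal/mol in electronic energy between the separate, relaxed molecules of the two sides at B3LYP-D3(BJ)/def2-TZVP//B3LYP-D3(BJ)/def2-SVP in the gas phase. Then come a reaction energy of -27.9 kcal/mol in electronic energy between the separate, relaxed molecules of the two sides at ωB97X-D/def2-SVP//B3LYP-D3(BJ)/def2-SVP in the gas phase and a reaction energy of -32.6 kcal/mol in electronic energy between the separate, relaxed molecules of the two sides at ωB97X-D/6-311+G(d,p)//B3LYP-D3(BJ)/def2-SVP in the gas phase. The remaining level gives a reaction energy of -35.5 kcal/mol in electronic energy between the separate, relaxed molecules of the two sides at ωB97M-V/def2-TZVP//B3LYP-D3(BJ)/def2-SVP in the gas phase.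

B: Now the shifts of the barrier, in the same order, each against the geometry's own level. Begin with the first single point.

A: Going from B3LYP-D3(BJ)/def2-SVP to B3LYP/def2-SVP//B3LYP-D3(BJ)/def2-SVP, in electronic energy in the gas phase, moves the barrier, counted from the reactant at its lowest located minimum, by 0.2 kcal/mol, which counts as about the same.

B: The next one?

A: Going from B3LYP-D3(BJ)/def2-SVP to B3LYP-D3(BJ)/def2-TZVP//B3LYP-D3(BJ)/def2-SVP, in electronic energy in the gas phase, lowers the barrier, counted from the reactant at its lowest located minimum, by 1.8 kcal/mol.

B: And the two levels that share a name?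

A: Going from B3LYP-D3(BJ)/def2-SVP to ωB97X-D/def2-SVP//B3LYP-D3(BJ)/def2-SVP, in electronic energy in the gas phase, raises the barrier, counted from the reactant at its lowest located minimum, by 5.5 kcal/mol. Going from B3LYP-D3(BJ)/def2-SVP to ωB97X-D/6-311+G(d,p)//B3LYP-D3(BJ)/def2-SVP, in electronic energy in the gas phase, raises the barrier, counted from the reactant at its lowest located minimum, by 3.7 kcal/mol.

B: That leaves one level.

A: Going from B3LYP-D3(BJ)/def2-SVP to ωB97M-V/def2-TZVP//B3LYP-D3(BJ)/def2-SVP, in electronic energy in the gas phase, raises the barrier, counted from the reactant at its lowest located minimum, by 2.8 kcal/mol.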